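Start with the drawing and with what sits on each ring atom: `O=[C:6]1[CH2:4]/[C:3](=C/Cc2ccccc2)[O:2]1>>O=[C:6]=[CH2:4].C(Cc1ccccc1)=[C:3]=[O:2]`. As drawn, from left to right, this step is a [2+2] cycloreversion of a 4-alkylidene beta-lactone to two ketenes.

The reactant, `O=[C:6]1[CH2:4]/[C:3](=C/Cc2ccccc2)[O:2]1`, has a four-membered ring of C6, C4, C3 and O2. C6 is the carbonyl carbon of the ring: it bears an oxygen outside the ring by a double bond and is joined to O2 and C4 by single bonds. C4 is a methylene carbon with two hydrogens, and it stands between the carbonyl carbon C6 and the alkene carbon C3. C3 carries the one substituent of the molecule: outside the ring it has a double bond to an unlabelled carbon, and that carbon bears one hydrogen and a benzyl group. Two carbons lie between C3 and the phenyl ring. O2 links C3 to C6, and it is the ring oxygen of the ester group.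

Two ring bonds on opposite sides of the ring are marked for breaking. C4-C3 breaks and C6-O2 breaks. The other two ring bonds stay and change their order: C4-C6 rises to a double bond, and O2-C3 rises to a double bond. The ring is gone, and two ketenes stand in its place: `[CH2:4]=[C:6]=O`, where C6 holds its carbonyl oxygen and the new double bond to C4, and `[O:2]=[C:3]=CCc1ccccc1`, where C3 holds the new double bond to O2 and keeps its double bond to the unlabelled carbon with the benzyl group.

Electronic energies in the gas phase, barriers from the reactant at its lowest located minimum; both levels on geometries from B3LYP-D3(BJ)/def2-SVP. From B3LYP-D3(BJ)/def2-SVP to ωB97M-V/def2-TZVP this step's barrier goes from 48.3 kcal/mol to 49.8 kcal/mol: by +1.5 kcal/mol. Of its class 55 steps are computed alike: for them that move has a median of +2.0 kcal/mol, and eight of ten lie between +0.8 kcal/mol and +3.6 kcal/mol: this step lies inside that span. A next step of this class computed alike: its barrier at B3LYP-D3(BJ)/def2-SVP plus the class's median, give or take 1.6 kcal/mol, is what to expect at ωB97M-V/def2-TZVP: it held in eight of ten or more of these steps. For this step the sum is 50.3 kcal/mol and the barrier at ωB97M-V/def2-TZVP 49.8 kcal/mol: 0.5 kcal/mol apart, within the allowance; taken as it is, the barrier at B3LYP-D3(BJ)/def2-SVP misses that at ωB97M-V/def2-TZVP by 1.5 kcal/mol; this step is one of the 55 steps counted.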